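`C[C@@]12CC[C@@H:9]([O:7]1)[CH2:5]2`

Three bonds carry this step: C5-H9 forms, C9-H9 breaks and C5-C9 breaks. The starting material `C[C@@]12CC[C@@H:9]([O:7]1)[CH2:5]2` is a bicyclic ether. O7 bridges the carbon that bears the methyl group and C9, and the methylene C5 links the same two carbons. C9 holds one hydrogen, H9. In the product `CC1([CH3:5])CC[C-:9]=[O+:7]1` the link between C5 and C9 is gone, so the four-membered ring made up of O7, C9, C5 and the methyl-bearing carbon has opened and a five-membered ring with O7 in it remains. H9 has moved from C9 to its neighbour C5, which turns C5 into a second methyl group on the quaternary carbon. C9 is left with two neighbours only, a ring carbon and O7, and is drawn with a negative formal charge beside a positive one on O7. At the saddle point the reacting atoms C5, C9 and H9 form a ring of three atoms.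

The whole reaction is `C[C@@]12CC[C@@H:9]([O:7]1)[CH2:5]2>>CC1([CH3:5])CC[C-:9]=[O+:7]1`. The saddle point and the minima on both sides of it were optimised at B3LYP-D3(BJ)/def2-SVP, and the other levels were then applied to those structures.

How high is the climb to a saddle point where a hydrogen shifts across the very bond that is being cut? And how much does the answer move when the level changes? On conventions, what follows is electronic energy at B3LYP-D3(BJ)/def2-SVP in the gas phase wherever nothing else is named, with each barrier counted from the minimum at the reactant end of the path.

For the geometry's own level the calculation gives a barrier of 74.9 kcal/mol in electronic energy above the minimum at the reactant end of the path at B3LYP-D3(BJ)/def2-SVP in the gas phase. With the same functional but the dispersion term left out, the result is a barrier of 75.0 kcal/mol in electronic energy above the minimum at the reactant end of the path at B3LYP/def2-SVP//B3LYP-D3(BJ)/def2-SVP in the gas phase. Next in line, the calculation gives a barrier of 77.7 kcal/mol in electronic energy above the minimum at the reactant end of the path at M06-2X/def2-TZVP//B3LYP-D3(BJ)/def2-SVP in the gas phase. The last functional yields a barrier of 76.9 kcal/mol in electronic energy above the minimum at the reactant end of the path at ωB97M-V/def2-TZVP//B3LYP-D3(BJ)/def2-SVP in the gas phase.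

What does the product cost against the starting ether? At the geometry's own level the calculation gives a reaction energy of 22.7 kcal/mol in electronic energy between the minima at the two ends of the path at B3LYP-D3(BJ)/def2-SVP in the gas phase. The dispersion-free variant gives a reaction energy of 22.9 kcal/mol in electronic energy between the minima at the two ends of the path at B3LYP/def2-SVP//B3LYP-D3(BJ)/def2-SVP in the gas phase. Then comes a reaction energy of 24.9 kcal/mol in electronic energy between the minima at the two ends of the path at M06-2X/def2-TZVP//B3LYP-D3(BJ)/def2-SVP in the gas phase, and finally a reaction energy of 24.3 kcal/mol in electronic energy between the minima at the two ends of the path at ωB97M-V/def2-TZVP//B3LYP-D3(BJ)/def2-SVP in the gas phase.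

Now the shifts in the barrier, in the same order. According to the calculation, at B3LYP-D3(BJ)/def2-SVP, in electronic energy, the D3(BJ) dispersion term moves the barrier, counted from the minimum at the reactant end of the path, by 0.2 kcal/mol, which counts as about the same. For the next functional, going from B3LYP-D3(BJ)/def2-SVP to M06-2X/def2-TZVP//B3LYP-D3(BJ)/def2-SVP, in electronic energy in the gas phase, raises the barrier, counted from the minimum at the reactant end of the path, by 2.8 kcal/mol. For the last one, going from B3LYP-D3(BJ)/def2-SVP to ωB97M-V/def2-TZVP//B3LYP-D3(BJ)/def2-SVP, in electronic energy in the gas phase, raises the barrier, counted from the minimum at the reactant end of the path, by 2.1 kcal/mol.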